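`C[S@@:8](=[O:4])[CH2:1][CH2:7]c1ccoc1`

I start with what is drawn. Sulfur S8 carries a methyl group, oxygen O4 and the methylene carbon C1. C1 is bonded to C7. C7 carries hydrogen H7 and a furan ring, joined through a ring carbon. H7 and O4 belong to different atoms, and S8 links C1 to O4.

The step as drawn is `C[S@@:8](=[O:4])[CH2:1][CH2:7]c1ccoc1>>C[S:8][OH:4].c1cc([CH:7]=[CH2:1])co1`.

The step drawn here, read from left to right, is a sulfoxide syn elimination.

I read the changes off the two sides. H7-O4 forms. H7-C7 breaks. C1-S8 breaks. C7-C1 rises to a double bond, and S8-O4 drops to a single bond. S8 leaves with its methyl group and with O4, which now bears the former H7. The furan ring stays as drawn and ends up carrying the new alkene.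

One saddle point connects these two sides. Which number do I call its barrier? How far does that number move from one kind of energy to the next? From which minimum do I count?

I fix the convention: unless something else is named, an energy here is an electronic energy at ωB97M-V/def2-TZVP on geometries from B3LYP-D3(BJ)/def2-SVP in the gas phase, and a barrier is counted from the reactant at its lowest located minimum.

I begin with the bare electronic energy. The saddle point stands at a 35.4 kcal/mol barrier in electronic energy above the reactant at its lowest located minimum at ωB97M-V/def2-TZVP//B3LYP-D3(BJ)/def2-SVP in the gas phase.

Zero-point energy is the vibrational energy that a molecule keeps even in its lowest vibrational state. With that term included, the calculation places the saddle point at a 31.4 kcal/mol barrier in electronic energy with zero-point energy above the reactant at its lowest located minimum at ωB97M-V/def2-TZVP//B3LYP-D3(BJ)/def2-SVP in the gas phase.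

Enthalpy is my next stop, and here I note a 31.4 kcal/mol barrier in enthalpy above the reactant at its lowest located minimum at ωB97M-V/def2-TZVP//B3LYP-D3(BJ)/def2-SVP in the gas phase.

Now free energy, starting from the harmonic treatment. I write down a 30.9 kcal/mol barrier in free energy (harmonic, 1 atm) above the reactant at its lowest located minimum at ωB97M-V/def2-TZVP//B3LYP-D3(BJ)/def2-SVP in the gas phase.

Next I change the treatment of the low modes. That yields a 31.2 kcal/mol barrier in free energy (low modes after Grimme, 1 atm) above the reactant at its lowest located minimum at ωB97M-V/def2-TZVP//B3LYP-D3(BJ)/def2-SVP in the gas phase.

The standard state remains. I switch it for the harmonic case and get a 30.9 kcal/mol barrier in free energy (harmonic, 1 M) above the reactant at its lowest located minimum at ωB97M-V/def2-TZVP//B3LYP-D3(BJ)/def2-SVP in the gas phase.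

For the Grimme case, the same switch brings a 31.2 kcal/mol barrier in free energy (low modes after Grimme, 1 M) above the reactant at its lowest located minimum at ωB97M-V/def2-TZVP//B3LYP-D3(BJ)/def2-SVP in the gas phase.

Now the starting point. So far I have counted from the reactant at its lowest located minimum. The path has a minimum of its own at its reactant end. That second zero carries a 34.5 kcal/mol barrier in electronic energy above the minimum at the reactant end of the path at ωB97M-V/def2-TZVP//B3LYP-D3(BJ)/def2-SVP in the gas phase.

Where does the step lead?

The path shows a reaction energy of 1.5 kcal/mol in electronic energy between the minima at the two ends of the path at B3LYP-D3(BJ)/def2-SVP in the gas phase.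

It also shows a reaction energy of 10.5 kcal/mol in electronic energy between the minima at the two ends of the path at ωB97M-V/def2-TZVP//B3LYP-D3(BJ)/def2-SVP in the gas phase.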